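Student: How do I size up a shift of a carboxyl group from nitrogen to carbon when all I have are the two drawings?

Here is the problem in full. The reaction is `N/[CH:1]=[C:9](\N)[NH:3][C:7](=O)O>>[H]/[N:3]=[C:9](/N)[CH:1](N)[C:7](=O)O`. The level is B3LYP-D3/TZVP in the gas phase and the energies are given in electronic energy, unless something else is named; a barrier is counted from the reactant as the data set optimised it on its own. The energies are the RGD1 data set's own, at B3LYP-D3/TZVP; the set assigned the saddle point to this reaction with a trained classifier and reports no path followed from it at a DFT level; bond orders and charges are ours, at B3LYP-D3(BJ)/def2-SVP on the data set's geometries. How high is the barrier, and which of the two bonds that form and break is further along at the transition state?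

Read the drawings side by side. In the reactant, C7 is the carbon of the carboxyl group and it hangs on N3. N3 is bonded to C9, and C9 carries an amino group and a double bond to C1, which bears a hydrogen and a second amino group. In the product, C7 hangs on C1. So C7-C1 forms and N3-C7 breaks. The drawn structures also show that C9-C1 drops to a single bond and N3-C9 rises to a double bond. N3 keeps its hydrogen on both sides.

What kind of transition state does this ask for? C7 has to be held between N3 and C1 while C9 bridges these two atoms, so the reacting atoms C7, N3, C9 and C1 form a ring of four atoms.

How close is C7 to each of its two partners at the saddle point? The geometry shows C7-C1 at 1.98 Å and N3-C7 at 1.52 Å at the transition state.

How much bonding stands behind these distances? A word on definitions is needed here: the bond orders are of Wiberg's kind, in the IAO basis and the charges are IAO charges, at B3LYP-D3(BJ)/def2-SVP on the data set's geometries. The calculation gives a C7-C1 bond order of 0.44 at the transition state and an N3-C7 bond order of 0.82. On how far each has come: C7-C1 stands at 46% of its change in bond order, and N3-C7 stands at 27% of its change in bond order. On the comparison the problem asks for: C7-C1 is further along than N3-C7 at the transition state.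

What of the two bonds inside the bridge? The calculation gives an N3-C9 bond order of 1.35 at the transition state and a C9-C1 bond order of 1.16.

Where does the saddle point stand between the two sides? On average the two forming and breaking bonds stand at 36% of their change in bond order, and the transition state is early.

Now the height. For this four-membered arrangement the calculation gives a barrier of 47.6 kcal/mol in electronic energy at B3LYP-D3/TZVP in the gas phase (above the reactant as the data set optimised it on its own). How do the two sides compare in energy? The calculation gives a reaction energy of -0.2 kcal/mol in electronic energy at B3LYP-D3/TZVP in the gas phase (between the molecules of the two sides, each as the data set optimised it on its own). For the way back it gives a 47.8 kcal/mol reverse barrier in electronic energy at B3LYP-D3/TZVP in the gas phase (above the product as the data set optimised it on its own).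

In short: a barrier of 47.6 kcal/mol in electronic energy at B3LYP-D3/TZVP in the gas phase (above the reactant as the data set optimised it on its own); C7-C1 further along than N3-C7 at the transition state.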